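The bonds to be made and broken are named here by the labels of this step: `CC(=O)[C:8]#[N+:9][N-:4]C.c1csc([CH:6]=[O:7])c1>>CC(=O)[C:8]1=[N:9][N:4](C)[C@H:6](c2cccs2)[O:7]1`. The step drawn here, read from left to right, is a 1,3-dipolar cycloaddition of a nitrile imine to a carbonyl group. Two bonds form, C8-O7 and N4-C6, and no pair of bonded atoms comes apart outright; what is given up as drawn is bond multiplicity. O7-C6, the double bond of the aldehyde, drops to a single bond. C8-N9, drawn as a triple bond on the left, drops to a double bond. The left partner, `C[N-:4][N+:9]#[C:8]C(C)=O`, is a chain of C8, N9 and N4 in which N9 carries the formal positive charge and N4 the formal negative charge. An acetyl group stands on C8 and a methyl group on N4. The right partner, `[O:7]=[CH:6]c1cccs1`, is an aldehyde: C6 bears a hydrogen and a thiophene ring, joined at the ring carbon next to sulfur. The product, `CC(=O)[C:8]1=[N:9][N:4](C)[C@H:6](c2cccs2)[O:7]1`, is one molecule with a five-membered ring of C8, N9, N4, C6 and O7, and it is drawn with no formal charges. C6, three-coordinate in the aldehyde, has four neighbours in the product and is drawn as a stereocentre of one defined configuration. C8, two-coordinate in the left partner, is three-coordinate in the ring.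

Both reaction energies are differences between the separate, relaxed molecules of the two sides, product side less reactant side; the level is B3LYP-D3(BJ)/def2-SVP in the gas phase, for geometries and harmonic frequencies too; throughout this class two molecules become one. The correction of this step is +4.3 kcal/mol: its reaction energy is -45.7 kcal/mol in electronic energy and -41.4 kcal/mol with zero-point energy. Joining two molecules into one turns part of their free motion into vibrations; each vibration holds zero-point energy even at absolute zero, and the product side carries more of that energy. Across all classes, over 22,029 computed steps in which two molecules become one (none larger than 28 non-hydrogen atoms), the median of the corrections is +4.5 kcal/mol and four in five fall between +3.4 kcal/mol and +5.6 kcal/mol; for a similar step of a class not counted here: add 4.5 kcal/mol to its electronic reaction energy; margin 1.1 kcal/mol. That margin comes from the classes counted, most of them cycloadditions, and holds less often outside them. Among 67 counted steps of this class the median correction is +5.2 kcal/mol; +4.2 kcal/mol to +6.3 kcal/mol holds four in five; this step's own correction lies inside that range. For a further step of the class: add 5.2 kcal/mol to its electronic reaction energy to obtain the one with zero-point energy; margin 1.1 kcal/mol, as far as that range reaches from the median; the margins told here describe the correction's spread, not the reaction energy's accuracy. Worked on this step, the rule by the count of molecules gives -41.2 kcal/mol; computed: -41.4 kcal/mol; 0.2 kcal/mol apart, inside the count's margin of 1.1 kcal/mol. The class's rule yields -45.7 kcal/mol plus 5.2 kcal/mol, that is -40.5 kcal/mol, and leaves 0.9 kcal/mol to the computed -41.4 kcal/mol: inside the class's margin of 1.1 kcal/mol; on this step the rule by the count of molecules is the closer of the two.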